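Which bonds have to be made and broken in `COCC(=O)[N:8]=[S@:1](C)[CH2:2][CH:7]=[C:9](C)C>>COCC(=O)[N:8]([S:1]C)[C:9](C)(C)[CH:7]=[CH2:2]`, and what stands on each side of the arrow?

The bond to make is C9-N8 and the bond to break is C2-S1. The step drawn here, read from left to right, is a [2,3] rearrangement of an allyl sulfilimine to an N-allyl sulfenamide. On the left stands the sulfilimine. Its S1 carries a methyl group and the allyl chain through C2, is joined to N8 by a drawn double bond, and is marked as a stereocentre. N8 bears the methoxyacetyl group, a carbonyl carbon that leads on through a methylene to a methoxy group. In the chain, C2 is a methylene, C7 holds one hydrogen, and C9 carries two methyl groups and shares a drawn double bond with C7. On the right stands the sulfenamide. Its N8 has three neighbours: the carbonyl carbon, S1 and C9. Its S1 is bonded to N8 by a drawn single bond and carries the methyl group, with no stereo mark. C9 now bears N8, two methyl groups and C7. C9-C7 drops to a single bond, and C7-C2 rises to a double bond, with C2 as the methylene at the end of the new vinyl group.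

Both levels are run on one set of geometries, from B3LYP-D3(BJ)/def2-SVP; the comparison is of electronic energies in the gas phase; each reaction energy is taken between the reactant and the product, each at its lowest located minimum. This step's reaction energy reads -16.2 kcal/mol at B3LYP-D3(BJ)/def2-SVP and -7.8 kcal/mol at B3LYP-D3(BJ)/def2-TZVP, a shift of +8.4 kcal/mol. In this class, with 70 steps counted, the median shift is +8.7 kcal/mol, with eight of ten between +7.9 kcal/mol and +9.6 kcal/mol; among those counted, this step lies inside that span. Given a further step of the class, the reaction energy at B3LYP-D3(BJ)/def2-TZVP is estimated as the one at B3LYP-D3(BJ)/def2-SVP plus 8.7 kcal/mol, usually to within 0.9 kcal/mol (how far that span reaches from its median); what the margin covers is the shift's spread among the counted steps, not the error of either level. This step by the rule: -16.2 kcal/mol plus 8.7 kcal/mol comes to -7.5 kcal/mol, where B3LYP-D3(BJ)/def2-TZVP gives -7.8 kcal/mol, a gap of 0.3 kcal/mol, inside the margin; without the median shift the two values lie 8.4 kcal/mol apart.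

How often such an estimate holds was counted on some computed cases of the class; for further cases it may hold less often.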